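The forecaster could see the drawn step and the bonds that change in it, and it could see no number of the calculation: no energy, no length, no frequency. The step in front of it was this: `CO[C:5]1=[C:11](C)[C@:7]2(C)[CH:10]=[CH:1][C@H:3]1[C:2](=O)[O:6]2>>CO[c:5]1[cH:3][cH:1][cH:10][c:7](C)[c:11]1C.O=[C:2]=[O:6]`.

What does the drawing hold? The reactant is a six-membered carbocycle with a bridge across it. The ring atoms are C3, C5, C11, C7, C10 and C1. The double bonds of this ring are C5-C11 and C1-C10. A methoxy group stands on C5, and methyl groups stand on C11 and C7. A bridge of the carbonyl carbon C2 and the ring oxygen O6 joins C3 to C7. Two bonds break, C3-C2 and C7-O6. The bridge leaves as carbon dioxide, and the carbocycle ends as a benzene ring that keeps its methoxy group and both methyl groups. The step drawn here, read from left to right, is a retro-Diels-Alder loss of carbon dioxide from the bicyclic adduct of a 2-pyrone and an alkyne.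

How high should the barrier be? The forecaster reasoned that a new benzene ring and a released carbon dioxide would give a large driving force. The forecaster reasoned that the barrier would lie below that of an unactivated bicyclic adduct, and it guessed one figure for it.

Where on the path should the transition state lie? The forecaster argued that so large a driving force should put it early. The forecaster expected both breaking bonds to be stretched past their normal lengths at that point.

How long should those two bonds be? The forecaster reasoned that stretching C7-O6 would put positive character on a tertiary allylic centre. The forecaster pictured O6 leaving as part of a carboxylate-like fragment. The forecaster expected C3-C2 to be the shorter bond and C7-O6 the longer one, and it guessed a distance for each.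

Is there one saddle point between the two sides? The optimised structure has a single imaginary frequency of 406i cm-1, and the path runs in one stage. Of the stretching of the two breaking bonds in the imaginary mode, C7-O6 makes up 78%.

What are the lengths there? For the carbon-carbon bond, the optimised structures have C3-C2 measuring 1.55 Å at the reactant end of the path and C3-C2 measuring 1.66 Å at the transition state. The forecast of 2.12 Å for C3-C2 was 0.46 Å too long.

And the carbon-oxygen bond? Here the calculation has C7-O6 measuring 1.49 Å at the reactant end of the path and C7-O6 measuring 1.92 Å at the transition state. The forecast of 2.30 Å for C7-O6 was 0.38 Å too long.

How far have the bonds come at the saddle point? The bond orders are of Wiberg's kind, in the IAO basis and the charges are IAO charges, at B3LYP-D3(BJ)/def2-SVP. The bond order of C3-C2 at the transition state, 0.75, is larger than that of C7-O6, 0.45. C3-C2 stands at 17% of its change in bond order at the transition state, and C7-O6 stands at 47% of its change in bond order. The two breaking bonds have made 32% of their change in bond order on average. In the ring and the bridge, the calculation has a bond order of 1.80 for C1-C10, a bond order of 1.56 for C5-C11 and a bond order of 1.35 for O6-C2. The two breaking bonds come with a synchronicity of 0.54 at the transition state. The blind forecast that the transition state would be early holds: the transition state is early.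

What remains is the energy. What follows is electronic energy at ωB97M-V/def2-TZVP on geometries from B3LYP-D3(BJ)/def2-SVP in the gas phase wherever nothing else is named, with each barrier counted from the reactant at its lowest located minimum. For the whole step the calculation has a -42.6 kcal/mol reaction energy in electronic energy between the separate, relaxed molecules of the two sides at ωB97M-V/def2-TZVP//B3LYP-D3(BJ)/def2-SVP in the gas phase.

How does the climb to the saddle point depend on the medium? Going from the gas phase to the SMD (solvation model based on density) continuum model of toluene at B3LYP-D3(BJ)/def2-SVP, in electronic energy, moves the barrier, counted from the reactant at its lowest located minimum, by 0.7 kcal/mol, which counts as about the same. Going from the gas phase to the SMD (solvation model based on density) continuum model of acetonitrile at B3LYP-D3(BJ)/def2-SVP, in electronic energy, lowers the barrier, counted from the reactant at its lowest located minimum, by 1.4 kcal/mol.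

And how does it depend on the method? The barrier in electronic energy above the reactant at its lowest located minimum in the gas phase, always with the saddle point and the minima on both sides as optimised at B3LYP-D3(BJ)/def2-SVP, comes to 8.6 kcal/mol at B3LYP-D3(BJ)/def2-SVP, 8.5 kcal/mol at B3LYP/6-31G(d), 7.1 kcal/mol at B3LYP-D3(BJ)/def2-TZVP, 14.4 kcal/mol at M06-2X/6-31G(d) and 12.7 kcal/mol at ωB97M-V/def2-TZVP. The blind forecast of 27.0 kcal/mol for the barrier in electronic energy above the reactant at its lowest located minimum at ωB97M-V/def2-TZVP//B3LYP-D3(BJ)/def2-SVP in the gas phase was 14.3 kcal/mol too high.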